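Faced with `[C@H]1([C@@H](O)[C@H](O)[C@@H](O)[C@H](c2[c:10]([cH:3][c:9]3O[C@@H](c4ccc(c(c4)O)O)[C@@H](O)C(c3c2O)=O)[O:2][C:5](C)([CH:4]=[CH2:1])C)O1)CO>>[O:2]=[C:10]1C(=C(O)C2C(=O)[C@@H]([C@@H](O[C:9]=2[C@@H:3]1[CH2:1][CH:4]=[C:5](C)C)c1ccc(c(O)c1)O)O)[C@@H]1O[C@@H]([C@H]([C@H](O)[C@H]1O)O)CO`, the forecaster thought of the ring that carries the ether. This is the Claisen rearrangement of an allyl aryl ether.

Read the labels with me. O2 joins C10 to C5, and C5 bears two methyl groups and the vinyl group. C3 is the ring carbon with a hydrogen, and it is bonded to C10 and C9. As drawn, C1-C3 forms and C5-O2 breaks. C1-C4 becomes a single bond, and C4-C5 becomes a double bond. O2-C10 turns into a double bond, while C10-C3 and C3-C9 each drop to a single bond.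

What would that ring cost you? The forecaster reasoned that the product would lose the aromatic ring, so the barrier should be raised. And what might pull the other way? The forecaster argued that the two methyl groups should stabilise partial positive charge and radical character at C5. It reasoned that this should weaken the carbon-oxygen bond, so the barrier should come in under that of a plain allyl aryl ether. The forecaster judged C3 a good nucleophilic site between two oxygen-bearing carbons, and it expected a little further help from that. The forecaster argued that the sugar would push the tertiary allyl group toward C3 and raise the reactant slightly.

And the geometry? The forecaster expected C5-O2 to be stretched beyond the unsubstituted case because of the tertiary centre. It expected the forming bond C1-C3 to be long, with carbon-carbon bonding at an early stage. The forecaster concluded with one figure for the barrier and one length for each of those two bonds.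

Now turn to the calculation. The origin of both geometries and energies is the neural network potential OrbMol v2. Keep in mind that barriers count from the minimum on the reactant side, as gas-phase electronic energy.

How high is the climb? The calculation arrives at a 30.6 kcal/mol barrier. The blind guess of 30.5 kcal/mol for the barrier lies 0.1 kcal/mol under the calculated value. The step as a whole carries a 2.2 kcal/mol reaction energy between the path's two minima. The path started from a single starting conformer.

Next, the saddle point itself. The Wiberg bond orders stem from GFN2-xTB. What do the two drawn bonds show there? You read a bond order of 0.21 for C1-C3 in the transition state and a bond order of 0.21 for C5-O2. Around C10 and C3 the picture has a bond order of 1.18 for C10-C3, a bond order of 1.34 for C3-C9 and a bond order of 1.46 for O2-C10. In the chain of C1, C4 and C5 you find a bond order of 1.34 for C4-C5 and a bond order of 1.59 for C1-C4.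

Now the lengths. For the forming bond you have C1-C3 at 1.57 Å at the product end, beside C1-C3 at 2.38 Å in the transition structure. The guess of 2.40 Å for C1-C3 is 0.02 Å longer than the calculated value. The breaking bond shows C5-O2 measuring 1.46 Å at the reactant end of the path, beside C5-O2 of length 2.26 Å at the saddle point. The forecast of 2.20 Å for C5-O2 is 0.06 Å shorter than the calculated value. The potential was built to copy ωB97M-V in def2-TZVPD. The energy of the saddle point was lowered by three tenths of a kcal/mol, to agree with DFT on similar steps. The drawing leaves out a hydrogen bond from a hydroxyl hydrogen to O2, present at the saddle point and at the end.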